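Notes to self: read the structures before anything else. The first partner, `C[C:4]1=[N+:8]([O-:9])CCC1`, is a five-membered ring. In it C4 carries a methyl group and a ring methylene, and its double bond goes to N8. N8 holds the formal plus charge and also O9, which holds the formal minus charge. The second partner, `[CH2:7]=[C:3](C)OC`, is an open-chain alkene. Its inner carbon C3 carries a methoxy group and a methyl group, and its other alkene carbon C7 is a bare methylene end. The step as drawn:

`C[C:4]1=[N+:8]([O-:9])CCC1.CO[C:3](C)=[CH2:7]>>CO[C@:3]1(C)[O:9][N:8]2CCC[C@:4]2(C)[CH2:7]1`

The labels pair C4 with C7 and O9 with C3, so two bonds form: C4-C7 and O9-C3. C4-N8 drops to a single bond, and C7-C3 drops to a single bond. Both formal charges are gone in the product, `CO[C@@:3]1(C)[CH2:7][C@@:4]2(C)CCC[N:8]2[O:9]1`, which has two five-membered rings sharing one bond. The new ring runs through O9, N8, C4, C7 and C3. C3 now carries O9, the methoxy group, the methyl group and C7, and C4 carries the methyl group, N8, C7 and its ring methylene. The path in the calculation goes through an exo transition state. Endo and exo go by the alkene's methyl group here, and not by its ether group.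

The step drawn here, read from left to right, is a 1,3-dipolar cycloaddition of a nitrone to an alkene.

Conventions for these notes: the setting, unless another is named: electronic energy, B3LYP-D3(BJ)/def2-SVP, the gas phase, with a barrier measured from the complex of the two partners. Also, charges are IAO charges and bond orders are Wiberg bond orders in the IAO basis.

Take the two pairs that must bond, C4 with C7 and O9 with C3. At 26% of the stretch of the path in which the bonds change, the electronic energy at B3LYP-D3(BJ)/def2-SVP in the gas phase is 15.7 kcal/mol above the complex of the two partners, with C4-C7 at 2.35 Å (bond order 0.19), O9-C3 at 2.36 Å (0.14).

Where does the transition state lie? The transition state lies at 44% of the stretch of the path in which the bonds change.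

How high is that saddle point? The calculation has a barrier of 19.0 kcal/mol above the complex of the two partners, in electronic energy at B3LYP-D3(BJ)/def2-SVP in the gas phase. Next to that sits a barrier of 21.6 kcal/mol above the complex of the two partners, in electronic energy at ωB97M-V/def2-TZVP//B3LYP-D3(BJ)/def2-SVP in the gas phase.

How much of the change in bond order is done at the transition state? At the transition state the two forming bonds stand, on average, at 38% of their change in bond order; under 40% counts as early and over 60% as late, so it is early; the per cent of the stretch measures something else, the place on the way. The path has a single stage.

Back to C4-C7 and O9-C3 once again. Further on, at 97% of the stretch of the path in which the bonds change, the electronic energy at B3LYP-D3(BJ)/def2-SVP in the gas phase is 11.8 kcal/mol below the complex of the two partners, with C4-C7 at 1.59 Å (bond order 0.94), O9-C3 at 1.58 Å (0.83). At 97% of that stretch the path is not yet at its end: the energy there lies 6.9 kcal/mol above the minimum at the product end of the path. The calculation gives a reaction energy of -18.7 kcal/mol between the minima at the two ends of the path, in electronic energy at B3LYP-D3(BJ)/def2-SVP in the gas phase.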